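What can be read off the drawn structures alone? One reactant is `O[C:3](O)=[O:4]`: C3 carries two hydroxyl groups and a double bond to O4. The other is `C/[CH:1]=[CH:9]\N`: a carbon-carbon double bond with a methyl group on C1 and an amino group on C9. The product `C[CH:1]1[O:4][C:3](O)(O)[CH:9]1N` is a single molecule with a ring of four atoms. To draw it, C9-C3 forms and C1-O4 forms. C9-C1 drops to a single bond, and C3-O4 drops to a single bond. The reacting atoms themselves make up the four-membered ring at the saddle point.

What would one expect from this, with no number at hand? The forecaster reasoned that the amino group on C9 should push electron density toward C1. It reasoned that such a carbon would naturally seek the carbonyl carbon, whereas here C1 would have to bond to oxygen. The forecaster thought the two hydroxyl groups should blunt the electrophilic character of C3. In the forecaster's view the only helpful charge separation would come from O4 closing on C1, since positive charge growing on C9 could then be spread onto nitrogen. It therefore expected the carbon-oxygen contact to be the further developed of the two at the saddle point and the carbon-carbon contact to be still long. Because of the mismatched polarities and the lost conjugation of nitrogen with the double bond, the forecaster expected a high barrier.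

What has to be known first is the geometry of the saddle point. The calculation gives 1.87 Å for C9-C3 and 2.09 Å for C1-O4 at the transition state. For the carbon-carbon distance, the forecast of 2.25 Å for C9-C3 came out 0.38 Å too long. For the carbon-oxygen distance, the forecast of 1.95 Å for C1-O4 came out 0.14 Å too short, which counts as a hit.

Distances between different pairs of elements say little side by side, so how far has each bond come? A convention is needed for that: charges are IAO charges and bond orders are Wiberg bond orders in the IAO basis, at B3LYP-D3(BJ)/def2-SVP on the data set's geometries. On that footing, the bond order of C9-C3 at the transition state, 0.48, is larger than that of C1-O4, 0.25. As shares of the whole change, C9-C3 stands at 53% of its change in bond order at the transition state, and C1-O4 stands at 27% of its change in bond order. On which bond is further along: the blind forecast that C1-O4 would be further along than C9-C3 at the transition state does not hold: at the transition state, C9-C3 is further along than C1-O4.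

What of the two double bonds? The calculation gives C9-C1 with a bond order of 1.23 at the transition state and C3-O4 with a bond order of 1.23. Where does the charge sit in the ring? The calculation finds C9 with a charge of -0.15 e next to C1 with a charge of 0.13 e, and C3 with a charge of 0.66 e next to O4 with a charge of -0.66 e.

Which side does this picture look like? By the calculation, on average the two forming bonds stand at 40% of their change in bond order, and the saddle point is early.

Only now the energies, and a sceptic asks what kind they are and whose. The convention: unless something else is named, an energy here is an electronic energy at B3LYP-D3/TZVP in the gas phase, and a barrier is counted from the separate reactants, each as the data set optimised it on its own. The energies are the RGD1 data set's own, at B3LYP-D3/TZVP; the set assigned the saddle point to this reaction with a trained classifier and reports no path followed from it at a DFT level; bond orders and charges are ours, at B3LYP-D3(BJ)/def2-SVP on the data set's geometries. How high is the climb? The calculation gives a 49.0 kcal/mol barrier in electronic energy at B3LYP-D3/TZVP in the gas phase (above the separate reactants, each as the data set optimised it on its own). On that height, the blind forecast of 38.0 kcal/mol for the barrier in electronic energy at B3LYP-D3/TZVP in the gas phase (above the separate reactants, each as the data set optimised it on its own) came out 11.0 kcal/mol too low. How do the two sides compare? The calculation gives a reaction energy of 4.0 kcal/mol in electronic energy at B3LYP-D3/TZVP in the gas phase (between the molecules of the two sides, each as the data set optimised it on its own). For the way back, opening the ring again, it gives a 45.0 kcal/mol reverse barrier in electronic energy at B3LYP-D3/TZVP in the gas phase (above the product as the data set optimised it on its own). A second calculation, at the more reliable ωB97M-V/def2-TZVP//B3LYP-D3(BJ)/def2-SVP and with each molecule at its lowest located minimum, gives this step a forward barrier of 60.0 kcal/mol.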